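`CC(C)(C)[C@H:7]([CH:5]=[CH2:8])[N+:1](C)(C)[O-:3]>>CC(C)(C)/[CH:7]=[CH:5]/[CH2:8][O:3][N:1](C)C`

`CC[C@H:7]([CH:5]=[CH2:8])[N+:1](C)(C)[O-:3]>>CC/[CH:7]=[CH:5]/[CH2:8][O:3][N:1](C)C`

As drawn, from left to right, either reaction is a [2,3]-Meisenheimer rearrangement of an allylic amine oxide.

The tert-butyl member and the ethyl member start from the same working parts: an amine oxide head and a three-carbon allyl unit. N1 carries two methyl groups and a formal positive charge, and O3 is bonded to it with a formal negative charge. N1 is also bonded to C7, which carries one hydrogen and a vinyl unit, with C5 double-bonded to the methylene end, C8. In both reactions, C8-O3 forms and C7-N1 breaks. Along the carbon chain, C5-C7 rises to a double bond and C8-C5 drops to a single bond.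

One group is changed. The tert-butyl member has a tert-butyl group on C7, and the ethyl member has an ethyl group on that same carbon. The group sits directly on a reacting atom, the carbon that gives up its bond to N1.

Each product is an open-chain molecule with no formal charges. N1 keeps its two methyl groups and is singly bonded to O3, which is bonded to C8, and C8 is bonded to C5. The alkene C5-C7 is drawn trans, with the tert-butyl group in one product and the ethyl group in the other on C7.

The level B3LYP-D3(BJ)/def2-SVP and the gas phase apply to every barrier here; no structure is optimised anew for the other kind of energy: geometries and harmonic frequencies are those of B3LYP-D3(BJ)/def2-SVP; a gap is called only where it is larger than 1.0 kcal/mol; for either member a barrier is the height above the reactant at its lowest located minimum; 298.15 K and 1 atm, ideal gas, are the conditions of the free energies.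

In electronic energy the calculation gives 9.6 kcal/mol for the tert-butyl member and 10.6 kcal/mol for the ethyl member; with 1.0 kcal/mol between the two, the barriers are too close to call.

In free energy one finds a barrier of 8.1 kcal/mol for the tert-butyl member and of 9.5 kcal/mol for the ethyl member, a gap of 1.4 kcal/mol with the tert-butyl member as the lower.

The barriers move by -1.5 kcal/mol for the tert-butyl member and by -1.1 kcal/mol for the ethyl member between electronic energy and free energy: the gap (the ethyl member's barrier less the tert-butyl member's) goes from +1.0 kcal/mol to +1.4 kcal/mol and so moves by 0.4 kcal/mol.

Across 196 counted pairs of 103 reactions in this class, the same change of the kind of energy moves a barrier by 1.2 kcal/mol in the median and a pair's gap by 0.6 kcal/mol, sizes without sign; eight of ten gaps move by 1.0 kcal/mol or less; of the 110 pairs with a called gap in electronic energy the order is the same in free energy for 94, the other way round for none and too close to call for 16; this pair is one of those counted.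

If a further pair of this class is in question, the gap in free energy is usually found within 1.0 kcal/mol of the gap in electronic energy; against a gap's 0.6 kcal/mol, a barrier's own median move is 1.2 kcal/mol: twice as much or more; what is counted is what the change of the kind of energy does to a pair's gap, not the error of the harmonic treatment.

This pair's own move of the gap, 0.4 kcal/mol, lies within the 1.0 kcal/mol that covers eight cases of ten; and an order that cannot be called in electronic energy is called in free energy: the lower barrier is the tert-butyl member's.

How often such an estimate holds was counted on some computed cases of the class; for further cases it may hold less often.

On the same geometries the more reliable ωB97M-V/def2-TZVP gives electronic barriers of 16.0 kcal/mol for the tert-butyl member and 21.1 kcal/mol for the ethyl member. By those values the tert-butyl member has the lower barrier.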